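Question: what happens, bond by bond, when each of the two molecules drawn below falls apart, and what does the calculation find for the two side by side?

The first reaction is `CC(C)([N:12]=[O:7])[CH2:13][CH2:8][OH:10]>>CC1(C)[N:12]([OH:7])[CH2:13]1.[O:10]=[CH2:8]`, and five of its atoms carry labels. N12 is the nitrogen of a nitroso group, and O7 is the oxygen doubly bonded to it. N12 hangs on a carbon that has no hydrogen of its own and bears two methyl groups. C13 is the methylene carbon next to that carbon. C8 is the methylene carbon one place on along the chain. O10 is the oxygen of the hydroxyl group on C8, and H10 is the hydrogen of that hydroxyl group. The molecule is an open-chain alcohol, and three carbon atoms stand between the hydroxyl oxygen and the nitroso nitrogen.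

The second reaction is `[H]/N=[C:2]1\[O:5][C@H:3](C)[C@@H:9]1N>>C[CH:3]=[O:5].N=[C:2]=[CH:9]N`, and four of its atoms carry labels, all of them members of one ring. C2 is the ring carbon with a double bond to an imine nitrogen outside the ring, and that nitrogen bears one hydrogen. O5 is the ring oxygen, bonded to C2 on one side and to C3 on the other. C3 bears a methyl group and one hydrogen. C9 bears an amino group and one hydrogen, and it is bonded to C3 and to C2. The ring has four members, three carbons and one oxygen.

Now the changes in the nitroso alcohol. Two bonds form and two break. C13-N12 forms and O7-H10 forms. C8-C13 breaks and O10-H10 breaks. C8-O10 rises to a double bond, and N12-O7 drops to a single bond. H10 leaves the hydroxyl oxygen and ends on the oxygen that belonged to the nitroso group. At the saddle point the reacting atoms form a ring of six atoms: H10, O10, C8, C13, N12 and O7, each joined to the next and O7 back to H10. One product is `CC1(C)[N:12]([OH:7])[CH2:13]1`, an aziridine. Its ring has three members: N12, C13 and the carbon with the two methyl groups. N12 now bears a hydroxyl group made of O7 and the former H10. The other product is `[O:10]=[CH2:8]`, formaldehyde, built from C8, its two hydrogens and O10. New at the end are a small ring, a carbonyl group and a hydroxyl group on nitrogen. Gone are the nitroso double bond and the alcohol.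

In the imino ring two bonds break, and the drawing shows no bond that forms. C3-C9 breaks and O5-C2 breaks. C3-O5 rises to a double bond, and C2-C9 rises to a double bond. At the saddle point the reacting atoms form a ring of four atoms, C2, O5, C3 and C9. One product is `C[CH:3]=[O:5]`, acetaldehyde, in which C3 keeps its methyl group and its hydrogen. The other is `N=[C:2]=[CH:9]N`, a ketenimine: C2 holds a double bond to the imine nitrogen and a double bond to C9, and C9 keeps its amino group and its hydrogen. Every hydrogen stays on the atom that bore it at the start. New at the end are a carbonyl group and a pair of double bonds that share one carbon. Gone is the ring.

The two reactions are alike in several things. Each reactant is a neutral molecule of carbon, hydrogen, nitrogen and oxygen. Each parts with a carbon-carbon single bond. Each sets free an aldehyde whose carbonyl group was a carbon-oxygen single bond at the start. They also differ in several things. One starts from a chain and ends with a ring among its products, the other starts from a ring and ends with two chains. One makes two bonds while two break, the other makes none. A nitrogen is among the reacting atoms of the nitroso alcohol, while the two nitrogens of the imino ring stand outside the set of reacting atoms. Read off the drawings, in the first reaction a hydrogen is among the atoms whose bonds form or break, in the second reaction none is; both start from one molecule and end as more than one.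

All barriers here stand at ωB97M-V/def2-TZVP on geometries from B3LYP-D3(BJ)/def2-SVP in the gas phase; each barrier is counted from the minimum at the reactant end of the path. Temperature 298.15 K; zero-point and thermal terms from a frequency calculation at B3LYP-D3(BJ)/def2-SVP. The first reaction's barrier in kcal/mol: electronic energy 60.7; with zero-point energy 56.0; enthalpy 55.7; free energy (harmonic, 1 atm) 56.7; free energy (low modes after Grimme, 1 M) 56.3. The barrier of the second reaction, kind by kind, in kcal/mol: 60.6 (electronic energy), 56.9 (with zero-point energy), 57.4 (enthalpy), 56.4 (free energy, harmonic, 1 atm), 56.5 (free energy, low modes after Grimme, 1 M). Moving the standard state from 1 atm to 1 M leaves both free-energy barriers as they are: in each reaction one species goes in and one saddle point comes out. The low modes' treatment after Grimme moves the first reaction's barrier by about -0.4 and the second's by about 0.0 kcal/mol in the last step, apart from the standard state.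

For the nitroso alcohol and the imino ring side by side, with zero-point energy the first reaction's barrier changes by -4.7 and the second reaction's by -3.7 kcal/mol: the lower step, by 1.0 kcal/mol, is the first reaction's. Counted off the drawings, the chain alcohol has eleven bonds to hydrogen and the imino ring eight, and above 2,500 cm-1 the first reaction has eleven modes in the reactant and ten at the saddle point, the second eight and eight; in both the first count equals the number of bonds to hydrogen atoms; O10-H10, the one bond to hydrogen that breaks in the first reaction, stands beside one such mode that is missing at its saddle point; the second reaction has no bond to hydrogen that breaks and keeps every such mode. O10-H10 breaks in the nitroso alcohol, and the modes above 2,500 cm-1 move the first reaction's barrier by -4.7 and the second's by +0.2 kcal/mol: the first reaction's part is the lower by 4.9 kcal/mol; all other modes together move the first's by 0.0 and the second's by -3.9 kcal/mol. With the hydrogen shift and the ring opening held side by side, in this pair, as in 78 of 100 of its kind, the lower zero-point step is that of the reaction with a hydrogen among the atoms whose bonds form or break. The modes above 2,500 cm-1 are the stretches of the bonds to hydrogen; in the first reaction the hydrogen whose bond breaks has no such stretch at the saddle point, and that stretch's zero-point energy comes off the barrier. Where the hydroxyl hydrogen of the nitroso alcohol passes from oxygen to oxygen, -4.7 kcal/mol is the first reaction's zero-point step; the 445 reactions from one molecule, where a hydrogen goes from oxygen to oxygen, have a median of -3.3, with the first tenth at -4.4 and the last at -1.8 kcal/mol: it lies below the first. Turning to the imino ring and its two fragments, the second reaction's zero-point step, -3.7 kcal/mol, lies below the first tenth of the 2,894 reactions from one molecule with no hydrogen among the atoms whose bonds form or break, whose changing bonds close a ring of four: median -1.9, first and last tenth -3.3 and -0.8 kcal/mol. Last, with the nitroso alcohol held against the imino ring, the first reaction's barrier less the second's is +0.1 kcal/mol in electronic energy and -0.2 kcal/mol in free energy (low modes after Grimme, 1 M): the gap moves by no more than 1.0 kcal/mol.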